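`CO[C:5](=[CH2:2])[N-:7][N+:8]#[C:3]c1ccc(F)cc1`

One group differs, and I start there. The 4-fluorophenyl member has that ring on C3; the methoxymethyl member has a methoxymethyl chain on the same atom. The rest of the two molecules is identical.

I write the 4-fluorophenyl member as a reaction: `CO[C:5](=[CH2:2])[N-:7][N+:8]#[C:3]c1ccc(F)cc1>>CO[C:5]1=[N:7][N:8]=[C:3](c2ccc(F)cc2)[CH2:2]1`. The methoxymethyl member starts from `C=C([N-][N+]#CCOC)OC` and ends at `COCC1=NN=C(OC)C1`.

Now I walk along the open chain. C2 is the methylene end, double-bonded to C5. C5 carries the methoxy group and is joined to N7. N7 is joined to N8, and N8 is triple-bonded to C3. The two ends of this chain are C2 and C3. C3-C2 forms, and that new bond closes the ring. The product is a five-membered ring. C5-C2 drops to a single bond. N7-C5 rises to a double bond. C3-N8 is drawn triple in the reactant and double in the product.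

I place the change next. C3 gains a bond, and the varied group sits directly on C3. It stands on a reacting atom, so I am not looking at a remote substituent.

That gives me three questions. What does the swap do to the barrier? How long is the new bond at each transition state? Where does each step end?

The barrier comes up at once, so I fix the terms. Unless something else is named, barriers are counted from the reactant at its lowest located minimum and given in electronic energy, in the gas phase, at ωB97M-V/def2-TZVP//B3LYP-D3(BJ)/def2-SVP. In the computed profiles, going from the 4-fluorophenyl member to the methoxymethyl member raises the barrier in electronic energy above the reactant at its lowest located minimum at ωB97M-V/def2-TZVP//B3LYP-D3(BJ)/def2-SVP in the gas phase by 1.3 kcal/mol, from 11.5 kcal/mol to 12.8 kcal/mol.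

Now I look at each member's transition state. I take C3-C2, the new bond at the atom I changed. C3-C2 at the transition state of the 4-fluorophenyl member, 2.49 Å, and that bond at the transition state of the methoxymethyl member, 2.48 Å, are about the same.

Next I ask how far the whole step has come in each member. Bond orders are Wiberg bond orders in the IAO basis, at B3LYP-D3(BJ)/def2-SVP. The transition state is early in both members.

Now the end of the path. Both members arrive at their rings. In the calculation, the reaction energy in electronic energy between the reactant and the product, each at its lowest located minimum at ωB97M-V/def2-TZVP//B3LYP-D3(BJ)/def2-SVP in the gas phase for the 4-fluorophenyl member, -56.0 kcal/mol, is lower than that for the methoxymethyl member, -54.2 kcal/mol.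

One pair of barriers remains for me to set side by side. As computed, the barrier in electronic energy above the reactant at its lowest located minimum at B3LYP-D3(BJ)/def2-SVP in the gas phase for the 4-fluorophenyl member, 14.6 kcal/mol, and that for the methoxymethyl member, 15.5 kcal/mol, are about the same.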